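`CC(=O)C(C)(C)[C:3]#[CH:8].C[S:5][OH:9]`

Look at C3-H9, C8-S5 and O9-H9, the bonds to be made and broken in `CC(=O)C(C)(C)[C:3]#[CH:8].C[S:5][OH:9]>>CC(=O)C(C)(C)/[CH:3]=[CH:8]/[S@@:5](C)=[O:9]`. As drawn, from left to right, this step is a syn addition of a sulfenic acid to an alkyne over five centres, giving the vinyl sulfoxide. What stands on the left? One molecule is `[CH:8]#[C:3]C(C)(C)C(C)=O`, a ketone whose acetyl group is attached to a carbon carrying two methyl groups. That same carbon carries the alkyne, with C3 as the inner alkyne carbon and C8 as the terminal one, which bears a hydrogen. The other molecule is `C[S:5][OH:9]`, methanesulfenic acid: S5 carries a methyl group and O9, and O9 carries H9. And on the right? You find one molecule, `CC(=O)C(C)(C)/[CH:3]=[CH:8]/[S@@:5](C)=[O:9]`. Which bonds are new? C3-H9 forms, as H9 passes from O9 to C3, and O9-H9 is lost. C8-S5 forms, joining the sulfur to the terminal carbon. What sits at the reacting atoms now? C3 carries the former H9 and the carbon with the two methyl groups, and C8 carries its own hydrogen and S5. C3-C8, a triple bond on the left, is drawn double on the right. S5 carries the methyl group, C8 and O9, and the sulfur-oxygen bond, single on the left, is drawn double. The drawing places S5 and the carbon chain trans across C3-C8. The geometries come from B3LYP-D3(BJ)/def2-SVP and stay the same at both levels; the comparison is of electronic energies in the gas phase; reaction energies are differences between the separate, relaxed molecules of the two sides. For this step the calculation gives a reaction energy of -25.7 kcal/mol at B3LYP-D3(BJ)/def2-SVP and of -32.0 kcal/mol at B3LYP-D3(BJ)/def2-TZVP; the shift is -6.3 kcal/mol. Over 339 counted steps of this class, the shift has a median of -6.0 kcal/mol, eight of ten from -6.6 kcal/mol to -4.5 kcal/mol; among those counted, this step lies inside that span. For a further step in this class, the estimate of the reaction energy at B3LYP-D3(BJ)/def2-TZVP is the value at B3LYP-D3(BJ)/def2-SVP less 6.0 kcal/mol, allowing 1.5 kcal/mol, as far as that span reaches from the median; the margin is on the shift between the two levels alone, not on how accurate either level is. On this step: -25.7 kcal/mol less 6.0 kcal/mol gives -31.7 kcal/mol; the value computed at B3LYP-D3(BJ)/def2-TZVP is -32.0 kcal/mol; the two values lie 0.3 kcal/mol apart, inside the margin; the rule aside, 6.3 kcal/mol separates the value at B3LYP-D3(BJ)/def2-SVP from the value at B3LYP-D3(BJ)/def2-TZVP.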